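This case begins at the reactant end of the path, with an open chain of six carbon atoms that carries a para-chlorophenyl group on its way along. The reaction as drawn, with the reacting atoms labelled, is `O=[C:4]=[CH:1]/[CH:5]=[C:3](/c1ccc(Cl)cc1)[CH:8]=[CH2:6]>>O=[C:4]1[CH2:6][CH:8]=[C:3](c2ccc(Cl)cc2)[CH:5]=[CH:1]1`. As drawn, from left to right, this step is a six-electron ring closure of a dienylketene to a cyclohexa-2,4-dienone.

The chain can be read off from one end to the other. C4 carries the oxygen atom and is doubly bonded to C1, and these atoms form the ketene unit. C1 is singly bonded to C5, and C5 is doubly bonded to C3. C3 bears the chlorophenyl group and is singly bonded to C8. C8 is doubly bonded to C6, the methylene end of the chain. The drawn product contains a six-membered ring with a ketone group in it. The new bond joins the two ends of the chain: C4-C6 forms and closes that ring. The other five bonds on the list stay in place as bonds and change only their order. C4-C1 drops to a single bond, C1-C5 rises to a double bond, C5-C3 drops to a single bond, C3-C8 rises to a double bond, and C8-C6 drops to a single bond. Nothing is drawn as breaking. The carbon-oxygen bond is drawn double on both sides, and the chlorophenyl group stays on C3.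

For the energies that come, the level is B3LYP-D3(BJ)/def2-SVP in the gas phase and the energies are given in electronic energy, unless something else is named; a barrier is counted from the minimum at the reactant end of the path. For the state of the bonds, by bond order is meant the Wiberg bond order in the IAO basis.

The atoms to look at along the path are the two chain ends, C4 and C6. 3% into the stretch of the path in which the bonds change, the electronic energy at B3LYP-D3(BJ)/def2-SVP in the gas phase stands at 3.0 kcal/mol above the minimum at the reactant end of the path; C4-C6 is 2.56 Å long (bond order 0.08).

Where in that stretch does the transition state lie? The transition state comes at 39% of the stretch of the path in which the bonds change. How high is that saddle point? The calculation finds a 6.8 kcal/mol barrier in electronic energy above the minimum at the reactant end of the path at B3LYP-D3(BJ)/def2-SVP in the gas phase. Beside it stands a 10.7 kcal/mol barrier in electronic energy above the minimum at the reactant end of the path at ωB97M-V/def2-TZVP//B3LYP-D3(BJ)/def2-SVP in the gas phase.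

How far have the bonds come at the saddle point? Judged by how far the bond changes have come, the transition state is early. And where does the ring-closing bond stand in its own change? C4-C6 reaches half of its change at 55% of the stretch of the path in which the bonds change. In how many stages do the bonds change along the path? Along the path the bonds change in one stage.

The last look goes again to C4 and C6, now on the far side of the saddle point. 96% into the stretch of the path in which the bonds change, the electronic energy at B3LYP-D3(BJ)/def2-SVP in the gas phase stands at 20.6 kcal/mol below the minimum at the reactant end of the path; C4-C6 is 1.64 Å long (bond order 0.91). The point at 96% of that stretch is not the path's end: its energy stands 7.6 kcal/mol above the minimum at the product end of the path. For the whole step the calculation gives a -28.2 kcal/mol reaction energy in electronic energy between the minima at the two ends of the path at B3LYP-D3(BJ)/def2-SVP in the gas phase.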